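A: The bonds to account for stand in this reaction: `O=[S:8]1(=O)[CH2:6][CH:9]=[CH:4][C@H:5]1c1ccc(Br)cc1>>O=[S:8]=O.Brc1ccc(/[CH:5]=[CH:4]/[CH:9]=[CH2:6])cc1`.

B: Which ones go?

A: Two bonds break, C6-S8 and C5-S8, and both are ring bonds to sulfur. No two atoms that stood apart in the ring end up bonded.

B: What happens along the carbons?

A: C6-C9 rises to a double bond, C4-C5 rises to a double bond, and C9-C4 drops to a single bond. The ring double bond is drawn between C9 and C4, and the carbon chain that remains has a double bond on each side of that link.

B: Walk me round the ring as drawn.

A: It has five atoms: S8, C6, C9, C4 and C5. C6 is a methylene carbon, C5 carries one hydrogen and the para-bromophenyl group, and S8 carries two oxygens.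

B: Does any hydrogen change place?

A: None does. C6 stays a methylene end, C9 and C4 keep one hydrogen each, and C5 keeps its hydrogen.

B: What separates from what?

A: S8 departs with its two oxygens as sulfur dioxide, `O=S=O`. The four carbons stay as a chain, the diene `[CH2:6]=[CH:9]/[CH:4]=[CH:5]/c1ccc(Br)cc1`, with the aryl ring on C5.

B: What becomes of the stereocentre at C5?

A: It is gone: C5 is a doubly bonded carbon in the diene. The C4-C5 double bond is drawn trans, with the aryl ring and C9 on opposite sides. No bond of the aryl ring or to bromine changes.

B: So every change sits in the five-membered ring of `O=S1(=O)CC=C[C@H]1c1ccc(Br)cc1`. How high is the barrier for this step?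

A: Each number in a solvent rests on single points at the gas-phase geometries, in electronic energy at B3LYP-D3(BJ)/def2-SVP, and is set against the gas phase; the barrier is counted from the minimum at the reactant end of the path; up to 0.5 kcal/mol counts as about the same.

B: The calculation gives the loss of S8 from the ring a barrier of 15.7 kcal/mol in the gas phase.

A: Acetonitrile raises the barrier by 0.9 kcal/mol in the conductor-like model and raises it by 0.7 kcal/mol in SMD.

B: Toluene raises the barrier by 0.5 kcal/mol in the conductor-like model and raises it by 0.1 kcal/mol in SMD: both count as about the same as in the gas phase.

A: In the conductor-like model the barrier comes out about the same in acetonitrile and in toluene: 0.4 kcal/mol apart.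

B: The charges are IAO charges.

A: The labelled atoms are S8 and the ring carbons C6, C9, C4 and C5, where C6-S8 and C5-S8 break, C6-C9 and C4-C5 rise to double bonds, and C9-C4 drops to a single bond.

B: The labelled atoms bear 0.58 e less charge, whatever its sign, at the transition state than at the reactant end of the path. Take 100 steps computed alike whose labelled atoms bear over 0.10 e less charge, signs aside, at the transition state: acetonitrile in the conductor-like model lowers the barrier in 31 of them, leaves it about the same in 36 and raises it in 33; this step is among the 33 with the higher barrier; in SMD acetonitrile raises this step's barrier. With the geometries unchanged, a better level, ωB97M-V/def2-TZVP, gives this step a gas-phase barrier of 29.4 kcal/mol.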